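Student: How high is the barrier for this step, and which number should I quote when several are on offer?

Tutor: Start with the drawing: `C=CC[N:7]=[N+:9]=[N-:2].c1coc([C:6]#[CH:1])n1>>C=CC[n:7]1[n:9][n:2][c:6](-c2ncco2)[cH:1]1`. N7 carries the allyl group and stands at one end of the azide chain N7, N9, N2. N2 is the bare end of that chain. On the alkyne, C6 carries the oxazole ring, joined through the ring carbon between oxygen and nitrogen, and C1 carries a hydrogen. Two new bonds have to form, N7-C1 and N2-C6. The product ring holds five atoms: N7, N9, N2, C6 and C1.

The step drawn here, read from left to right, is a 1,3-dipolar cycloaddition of an azide to an alkyne.

Now reason from those structures as a forecaster did, with no calculation in hand. The forecaster expected both bonds to form in a single step with no intermediate. It reasoned that conjugation with the oxazole ring would lower the alkyne's empty orbital. It assumed the allyl azide would bring no electronic activation. The forecaster thought the pairing of N2 with C6 would be the less favoured one for an aryl alkyne, since the terminal nitrogen should prefer the less substituted carbon. It expected a barrier somewhat above that of the opposite orientation. For the energy of the whole step, the forecaster reasoned that the pi bonds of the triple bond and the azide would be traded for two new sigma bonds and a triazole ring. That trade should make the reaction energy strongly negative.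

Before any number, we need to fix what a number means. The level is ωB97M-V/def2-TZVP//B3LYP-D3(BJ)/def2-SVP in the gas phase and the energies are given in electronic energy, unless something else is named; a barrier is counted from the separated molecules.

This step has an 18.5 kcal/mol barrier in electronic energy above the separated molecules at ωB97M-V/def2-TZVP//B3LYP-D3(BJ)/def2-SVP in the gas phase. The blind forecast of 21.0 kcal/mol for the barrier in electronic energy above the separated molecules at ωB97M-V/def2-TZVP//B3LYP-D3(BJ)/def2-SVP in the gas phase was 2.5 kcal/mol too high.

Your second question comes next, so hold the geometries fixed and vary the level of theory. On the geometries optimised at B3LYP-D3(BJ)/def2-SVP, the saddle point's and those of the minima on both sides, the barrier in electronic energy above the separated molecules in the gas phase comes to 13.0 kcal/mol at B3LYP-D3(BJ)/def2-SVP, 18.6 kcal/mol at B3LYP/6-31G(d), 18.1 kcal/mol at M06-2X/6-311+G(d,p), 20.5 kcal/mol at M06-2X/def2-TZVP and 18.5 kcal/mol at ωB97M-V/def2-TZVP.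

Each comparison can also be written as a shift from the level of the geometries. For the first pairing, in electronic energy in the gas phase, the change from B3LYP-D3(BJ)/def2-SVP to B3LYP/6-31G(d)//B3LYP-D3(BJ)/def2-SVP raises the barrier, counted from the separated molecules, by 5.6 kcal/mol. For the second, in electronic energy in the gas phase, the change from B3LYP-D3(BJ)/def2-SVP to M06-2X/6-311+G(d,p)//B3LYP-D3(BJ)/def2-SVP raises the barrier, counted from the separated molecules, by 5.1 kcal/mol. For the third, in electronic energy in the gas phase, the change from B3LYP-D3(BJ)/def2-SVP to M06-2X/def2-TZVP//B3LYP-D3(BJ)/def2-SVP raises the barrier, counted from the separated molecules, by 7.5 kcal/mol.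

That leaves the place where the step leads. The calculation finds a -75.6 kcal/mol reaction energy in electronic energy between the minima at the two ends of the path at ωB97M-V/def2-TZVP//B3LYP-D3(BJ)/def2-SVP in the gas phase. The same path shows a -72.5 kcal/mol reaction energy in electronic energy between the minima at the two ends of the path at B3LYP-D3(BJ)/def2-SVP in the gas phase. The two sides give a -78.9 kcal/mol reaction energy in electronic energy between the separate, relaxed molecules of the two sides at ωB97M-V/def2-TZVP//B3LYP-D3(BJ)/def2-SVP in the gas phase. The blind forecast of -60.0 kcal/mol for the reaction energy in electronic energy between the separate, relaxed molecules of the two sides at ωB97M-V/def2-TZVP//B3LYP-D3(BJ)/def2-SVP in the gas phase was 18.9 kcal/mol too high.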